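One partner, `COC(=O)[N+:5](=[O:2])[O-:4]`, is a nitro group whose nitrogen N5 carries a methoxycarbonyl group. N5 bears a formal positive charge, O2 is drawn with a double bond to it, and O4 is drawn with a single bond and a formal negative charge. The other partner, `[CH:9]#[C:1]OC`, is a terminal alkyne with a methoxy group on C1 and a hydrogen on C9. Two bonds form, O2-C9 and O4-C1, and the drawn product `COC(=O)[N:5]1[O:2][CH:9]=[C:1](OC)[O:4]1` is a five-membered ring of N5, O2, C9, C1 and O4. The methoxycarbonyl group stays on N5 and the methoxy group stays on C1. O2-N5 drops to a single bond, while C9-C1 is drawn as a triple bond in the alkyne and as a double bond in the ring. The drawn product carries no formal charges.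

At the saddle point the reacting atoms form a ring of five atoms. That saddle point and the minima on both sides were optimised at B3LYP-D3(BJ)/def2-SVP in the gas phase, and every other level here is a single point on those geometries. How high is the barrier at the level of the optimisation? What do the other levels give on these structures? How far does each stand from the first value?

Barriers are counted from the separated molecules; unless something else is named they are given in electronic energy, in the gas phase, at B3LYP-D3(BJ)/def2-SVP. For the closure of the ring through O2-C9 and O4-C1, the calculation gives a barrier of 16.3 kcal/mol in electronic energy above the separated molecules at B3LYP-D3(BJ)/def2-SVP in the gas phase. Exchanging the basis set on these structures yields a barrier of 14.1 kcal/mol in electronic energy above the separated molecules at B3LYP-D3(BJ)/6-31G(d)//B3LYP-D3(BJ)/def2-SVP in the gas phase. A further basis set with that density functional gives a barrier of 20.9 kcal/mol in electronic energy above the separated molecules at B3LYP-D3(BJ)/def2-TZVP//B3LYP-D3(BJ)/def2-SVP in the gas phase. The remaining two levels use another density functional, and the first of them yields a barrier of 19.2 kcal/mol in electronic energy above the separated molecules at M06-2X/6-31G(d)//B3LYP-D3(BJ)/def2-SVP in the gas phase. The second of them has a barrier of 24.7 kcal/mol in electronic energy above the separated molecules at M06-2X/def2-TZVP//B3LYP-D3(BJ)/def2-SVP in the gas phase.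

The two ends of the step have an energy balance of their own. The computed starting value is a reaction energy of -35.6 kcal/mol in electronic energy between the separate, relaxed molecules of the two sides at B3LYP-D3(BJ)/def2-SVP in the gas phase. The first single point yields a reaction energy of -39.5 kcal/mol in electronic energy between the separate, relaxed molecules of the two sides at B3LYP-D3(BJ)/6-31G(d)//B3LYP-D3(BJ)/def2-SVP in the gas phase. The second has a reaction energy of -30.4 kcal/mol in electronic energy between the separate, relaxed molecules of the two sides at B3LYP-D3(BJ)/def2-TZVP//B3LYP-D3(BJ)/def2-SVP in the gas phase. The third yields a reaction energy of -46.0 kcal/mol in electronic energy between the separate, relaxed molecules of the two sides at M06-2X/6-31G(d)//B3LYP-D3(BJ)/def2-SVP in the gas phase. The fourth has a reaction energy of -39.0 kcal/mol in electronic energy between the separate, relaxed molecules of the two sides at M06-2X/def2-TZVP//B3LYP-D3(BJ)/def2-SVP in the gas phase.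

Now the shifts of the barrier, level by level and in the same order. For the first single point, in electronic energy in the gas phase, the change from B3LYP-D3(BJ)/def2-SVP to B3LYP-D3(BJ)/6-31G(d)//B3LYP-D3(BJ)/def2-SVP lowers the barrier, counted from the separated molecules, by 2.2 kcal/mol. For the second, in electronic energy in the gas phase, the change from B3LYP-D3(BJ)/def2-SVP to B3LYP-D3(BJ)/def2-TZVP//B3LYP-D3(BJ)/def2-SVP raises the barrier, counted from the separated molecules, by 4.5 kcal/mol. For the third, in electronic energy in the gas phase, the change from B3LYP-D3(BJ)/def2-SVP to M06-2X/6-31G(d)//B3LYP-D3(BJ)/def2-SVP raises the barrier, counted from the separated molecules, by 2.9 kcal/mol. For the fourth, in electronic energy in the gas phase, the change from B3LYP-D3(BJ)/def2-SVP to M06-2X/def2-TZVP//B3LYP-D3(BJ)/def2-SVP raises the barrier, counted from the separated molecules, by 8.4 kcal/mol.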